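Draw the starting material, `COc1ccc([C-:5]([CH:9]=[CH2:3])[N+:7](C)=[CH2:6])cc1`, and look at C5. It carries the negative charge and holds three groups: an aryl ring, the vinyl unit C9 and C3, and the nitrogen N7. N7 has the positive charge, a methyl group and a double bond to the methylene end C6. The two ends of this chain, C6 and C3, can meet, and that closes the ring: `COc1ccc([C-:5]([CH:9]=[CH2:3])[N+:7](C)=[CH2:6])cc1>>COc1ccc([C:5]2=[CH:9][CH2:3][CH2:6][N:7]2C)cc1`. C6-C3 forms, C5-C9 rises to a double bond, N7-C6 drops to a single bond, and C9-C3 drops to a single bond. The product, `COc1ccc(C2=CCCN2C)cc1`, has a five-membered ring with one nitrogen in it.

The one change is the aryl ring on C5. One reaction carries 4-methoxyphenyl, with the methoxy group opposite the point of attachment. The other carries 2-fluorophenyl, with fluorine on the ring carbon beside the point of attachment: `C[N+:7]([C-:5](c1ccccc1F)[CH:9]=[CH2:3])=[CH2:6]>>C[N:7]1[C:5](c2ccccc2F)=[CH:9][CH2:3][CH2:6]1`. The varied group therefore stands on a reacting atom, one end of C5-C9, and C5 is neither end of the new bond C6-C3.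

How high is the barrier in each member, and does swapping the aryl ring move it at all? Does the swap reach the atoms of the new bond? For the energies, the level is ωB97M-V/def2-TZVP//B3LYP-D3(BJ)/def2-SVP in the gas phase and the energies are given in electronic energy, unless something else is named; a barrier is counted from the reactant at its lowest located minimum. In the calculation, from the 2-fluorophenyl member to the 4-methoxyphenyl member the barrier in electronic energy above the reactant at its lowest located minimum at ωB97M-V/def2-TZVP//B3LYP-D3(BJ)/def2-SVP in the gas phase goes down by 1.9 kcal/mol, from 10.6 kcal/mol to 8.7 kcal/mol.

Now the two transition states. By bond order is meant the Wiberg bond order in the IAO basis, by charge the IAO charge, at B3LYP-D3(BJ)/def2-SVP. Where does each one stand on the path from open chain to ring? The transition state is early in both members. The bond to ask about now is C6-C3, the one that forms. How much of its change has it made, and what charge do C6 and C3 carry at that point? On these three counts, the two members are about the same in the share of its change in bond order that C6-C3 has made, the charge on C6 and the charge on C3, all at the transition state.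

Where does the step end? Both reactions finish at the ring, with C5-C9 as the double bond beside the aryl group. For the ring closure as a whole, the reaction energy in electronic energy between the separate, relaxed molecules of the two sides at ωB97M-V/def2-TZVP//B3LYP-D3(BJ)/def2-SVP in the gas phase for the 4-methoxyphenyl member, -47.0 kcal/mol, is lower than that for the 2-fluorophenyl member, -44.7 kcal/mol.

How much does the barrier comparison hang on the method? The geometry calculation has barriers of its own: the barrier in electronic energy above the reactant at its lowest located minimum at B3LYP-D3(BJ)/def2-SVP in the gas phase for the 2-fluorophenyl member, 12.0 kcal/mol, is higher than that for the 4-methoxyphenyl member, 10.5 kcal/mol.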